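Notes to self on the carbon shift in `[H]/[N:2]=[C:5](/O)[C:1](C)=C=C`, which gives `[H]/[O+]=[C-:5]\[NH:2][C:1](C)=C=C`. Start with what is drawn. C5 is the middle of the reacting unit: it carries a hydroxyl group, it is doubly bonded to N2, and it is singly bonded to C1. N2 has one hydrogen. C1 is the inner end of an allene and also bears a methyl group. In the product C1 sits on N2, and C5 is left with only two neighbours, the nitrogen and the oxygen, drawn with a negative formal charge on C5 and a positive one on the oxygen. With labels the step is `[H]/[N:2]=[C:5](/O)[C:1](C)=C=C>>[H]/[O+]=[C-:5]\[NH:2][C:1](C)=C=C`. The new bond C1-N2 forms, and C5-C1 breaks. The three reacting atoms C1, N2 and C5 make a ring of three atoms at the transition state.

What would one say from the structures alone? The forecaster reasoned that C5 ends up as a carbene centre, and it reasoned that such a product should be costly to make next to the closed-shell reactant. The forecaster argued that a carbon migrant has no lone pair to help the shift, so the barrier was expected to be very high. The forecaster thought that the allenyl carbon and its methyl group would ease things slightly. On the sequence, the forecaster pictured C1 swinging away from C5 along a short arc, so the old bond was expected to stretch before the new one gained strength. With a single three-centre saddle and no intermediate, one stage was expected. The forecaster concluded that the transition state should come late, since the product was thought to lie high.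

Now the calculation, followed from the reactant end. Conventions once: energies are given in electronic energy at B3LYP-D3(BJ)/def2-SVP in the gas phase, unless something else is named, and a barrier is counted from the minimum at the reactant end of the path. Also, bond orders are Wiberg bond orders in the IAO basis.

The thing to watch on the way up is the pair of distances from C1, one to N2 and one to C5. On the rising side, 24% into the stretch of the path in which the bonds change, the electronic energy at B3LYP-D3(BJ)/def2-SVP in the gas phase stands at 80.9 kcal/mol above the minimum at the reactant end of the path; C1-N2 is 1.86 Å long (bond order 0.34), C5-C1 is 1.55 Å long (0.85).

Where is the top? The transition state lies at 43% of the stretch of the path in which the bonds change. There the path shows a barrier in electronic energy above the minimum at the reactant end of the path at B3LYP-D3(BJ)/def2-SVP in the gas phase that comes to 86.9 kcal/mol. A single-point check on the same geometry has a barrier in electronic energy above the minimum at the reactant end of the path at ωB97M-V/def2-TZVP//B3LYP-D3(BJ)/def2-SVP in the gas phase that comes to 87.8 kcal/mol. On the height, the blind forecast of 58.0 kcal/mol for the barrier in electronic energy above the minimum at the reactant end of the path at B3LYP-D3(BJ)/def2-SVP in the gas phase came out 28.9 kcal/mol too low.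

Which of the two bonds has moved on at the top? At the transition state, C1-N2 is further along than C5-C1. The midpoints of the two changes are worth noting too: C1-N2 is half changed at 35% of the stretch of the path in which the bonds change, and C5-C1 is half changed at 54% of that stretch. The blind forecast that C5-C1 would change before C1-N2 along the path does not hold: along the path C1-N2 changes before C5-C1.

As for the place of the saddle point, the forecast that the transition state would be late does not hold: judged by how far the bond changes have come, the transition state is central.

Past the top, look again at the same two distances from C1. On the product side, 74% into the stretch of the path in which the bonds change, the electronic energy at B3LYP-D3(BJ)/def2-SVP in the gas phase stands at 77.7 kcal/mol above the minimum at the reactant end of the path; C1-N2 is 1.50 Å long (bond order 0.89), C5-C1 is 1.94 Å long (0.21).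

Last item, the shape of the profile: the blind forecast that the path would run in one stage holds: the path runs in one stage.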